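Question: which bonds change in `COC(=O)[C@H]1[C@H](OC)[C@H:3]2[CH:7]=[N:5][C@:4]1(C)[N:8]=[N:6]2>>COC(=O)[C@H]1[C@H](OC)[CH:3]=[CH:7][N:5]=[C:4]1C.[N:6]#[N:8]`, and how high is the barrier of this step?

No bond has to be made between atoms that start apart; C4-N8 and N6-C3 have to be broken. Those two bonds tie the nitrogen pair N8 and N6 to the bridgehead carbons C4 and C3. As drawn, from left to right, this step is a retro-Diels-Alder loss of dinitrogen from the bicyclic adduct of an azine and an alkene.

The reactant is a bicycle whose bridgeheads, C3 and C4, are joined by three bridges of two atoms each. One bridge is N6 and N8, linked by a double bond, with N6 on C3 and N8 on C4. A second is C7 and N5, also linked by a double bond, with C7 on C3 and N5 on C4. The third is a saturated pair of carbons: the one on C3 carries a methoxy group and a hydrogen, the one on C4 a methyl ester group and a hydrogen. C3 bears one hydrogen, C4 a methyl group and C7 one hydrogen.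

In the products, N8-N6 rises to a triple bond, and this pair leaves as dinitrogen. The six-membered ring left behind holds one nitrogen, N5: C3-C7 rises to a double bond, C4-N5 rises to a double bond, and C7-N5 drops to a single bond. C3 and C4, each a stereocentre in the reactant, are now carbons of double bonds, C3 bearing its hydrogen and C4 its methyl group.

Electronic energies in the gas phase, barriers from the reactant at its lowest located minimum; both levels on geometries from B3LYP-D3(BJ)/def2-SVP. This step's barrier reads 8.3 kcal/mol at M06-2X/def2-TZVP and 9.7 kcal/mol at ωB97M-V/def2-TZVP, a move by +1.4 kcal/mol. The 376 steps of its class computed alike show +1.3 kcal/mol in the median for that change, eight of ten between +1.2 kcal/mol and +1.5 kcal/mol: this step lies inside that span. For a next step computed alike expect the barrier at ωB97M-V/def2-TZVP within 0.2 kcal/mol of its barrier at M06-2X/def2-TZVP plus the class's median: eight of ten or more of the counted steps lay inside. If nothing is added, this step's barrier at M06-2X/def2-TZVP is 1.4 kcal/mol off the one at ωB97M-V/def2-TZVP; the sum with the median, 9.6 kcal/mol, is 0.1 kcal/mol off, within the allowance. This step is one of the 376 steps counted.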